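We begin at the reactant end of the path, with every bond standing as drawn on the left of the board. The step, with labels on the reacting atoms, is `C[N+:9](=[CH2:6])[CH2-:5].C[C:1]#[C:2]C1CCC1>>C[N:9]1[CH2:6][C:1](C)=[C:2](C2CCC2)[CH2:5]1`.

The step drawn here, read from left to right, is a 1,3-dipolar cycloaddition of an azomethine ylide to an alkyne.

Let us read the structures slowly. In the azomethine ylide, N9 carries a methyl group and a formal positive charge. It is double-bonded to the methylene carbon C6 and single-bonded to C5, which carries a formal negative charge. In the alkyne, C1 and C2 are joined by a triple bond; C1 bears a methyl group, and C2 bears a ring of four carbons.

Now the right of the board. There we find a ring of five atoms, N9, C6, C1, C2 and C5, with the methyl group still on N9. Two bonds form, C6-C1 and C5-C2. C1-C2 is drawn triple on the left and double on the right, and C6-N9 is drawn double on the left and single on the right. C1 keeps its methyl group, and C2 keeps its ring of four carbons.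

That leaves us with open questions for the board. Where on the path does the transition state lie? How high is the barrier? How far have the bond changes come at the transition state?

Two conventions go up next, for the energies and for the bond orders. Unless something else is named, an energy here is an electronic energy at B3LYP-D3(BJ)/def2-SVP in the gas phase and a barrier is counted from the complex of the two partners. Bond orders are Wiberg bond orders in the IAO basis.

So, where does the transition state lie? The transition state is reached at 30% of the stretch of the path in which the bonds change. We look at that place to the pairs C6 and C1, and C5 and C2. 30% into the stretch of the path in which the bonds change, the electronic energy at B3LYP-D3(BJ)/def2-SVP in the gas phase stands at 5.2 kcal/mol above the complex of the two partners; C6-C1 is 2.49 Å long (bond order 0.20), C5-C2 is 2.52 Å long (0.20).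

How high is the barrier? The path carries a barrier that comes to 5.2 kcal/mol in electronic energy above the complex of the two partners at B3LYP-D3(BJ)/def2-SVP in the gas phase. A further calculation gives a barrier that comes to 6.3 kcal/mol in electronic energy above the complex of the two partners at ωB97M-V/def2-TZVP//B3LYP-D3(BJ)/def2-SVP in the gas phase.

How far have the bond changes come at the transition state? Judged by how far the bond changes have come at the transition state, 19% on average (under 40% early, over 60% late), the transition state is early; the per cent of the stretch says where it lies on the way, which is another measure. The path runs in one stage.

We go on along the path and look again at C6-C1 and C5-C2, the two bonds that form. 100% into the stretch of the path in which the bonds change, the electronic energy at B3LYP-D3(BJ)/def2-SVP in the gas phase stands at 58.7 kcal/mol below the complex of the two partners; C6-C1 is 1.57 Å long (bond order 0.97), C5-C2 is 1.60 Å long (0.95). The point at 100% of that stretch is not the path's end: its energy stands 17.3 kcal/mol above the minimum at the product end of the path. The calculation finds a reaction energy that comes to -76.0 kcal/mol in electronic energy between the minima at the two ends of the path at B3LYP-D3(BJ)/def2-SVP in the gas phase.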